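At the reactant end of the path stand two molecules. One is `c1csc([C:5]#[N+:1][O-:9])c1`: C5 carries a thiophene ring, a triple bond joins C5 to N1, and N1, formally positive, is bonded to O9, formally negative. The other is `CC(=O)[C:7]#[CH:2]`: C7 carries an acetyl group, C2 carries a hydrogen, and a triple bond joins C7 to C2. The step as drawn is `c1csc([C:5]#[N+:1][O-:9])c1.CC(=O)[C:7]#[CH:2]>>CC(=O)[c:7]1[o:9][n:1][c:5](-c2cccs2)[cH:2]1`. The step drawn here, read from left to right, is a 1,3-dipolar cycloaddition of a nitrile oxide to an alkyne.

Two bonds form, C5-C2 and O9-C7, and no atom is lost. They close a ring of five atoms: O9, N1, C5, C2 and C7. In the product, `CC(=O)[c:7]1[cH:2][c:5](-c2cccs2)[n:1][o:9]1`, C5 still carries the thiophene ring, C7 the acetyl group and C2 its hydrogen. The thiophene ring and the acetyl group take part in neither new bond. The neighbours can be counted from the drawing. C5 has two in the reactant, the thiophene carbon and N1, and gains C2 as a third. C7 has two, the acetyl carbon and C2, and gains O9 as a third. C2 has C7 and its hydrogen, and gains C5. O9 has N1 alone, and gains C7. What the drawing leaves open is how the energy and the bonds behave along the path.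

The setting, unless another is named: electronic energy, B3LYP-D3(BJ)/def2-SVP, the gas phase, with a barrier measured from the complex of the two partners. Bond orders are Wiberg bond orders in the IAO basis and charges are IAO charges. The pairs to watch are C5 with C2 and O9 with C7. In the calculation, 2% of the way along the stretch of the path in which the bonds change, the electronic energy at B3LYP-D3(BJ)/def2-SVP in the gas phase lies 12.1 kcal/mol above the complex of the two partners; C5-C2 measures 2.46 Å (bond order 0.08), O9-C7 measures 2.60 Å (0.05).

How high is the climb to the transition state? The calculation finds a barrier of 16.2 kcal/mol in electronic energy above the complex of the two partners at B3LYP-D3(BJ)/def2-SVP in the gas phase. Right beside it stands a barrier of 17.9 kcal/mol in electronic energy above the complex of the two partners at ωB97M-V/def2-TZVP//B3LYP-D3(BJ)/def2-SVP in the gas phase.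

Where on the path does that transition state lie? The transition state lies at 23% of the stretch of the path in which the bonds change. Early or late is judged here by the bond orders: on average the two forming bonds have come 19% of their way at the transition state (early under 40%, late over 60%), which makes it early; the place on the way, in per cent of the stretch, is a second measure.

Do C5-C2 and O9-C7 change together or one after the other? Along the path C5-C2 changes before O9-C7. C5-C2 has made half of its change by 41% of the stretch of the path in which the bonds change, and O9-C7 has made half of its change by 61% of that stretch. Along the path the bonds change in one stage.

The next atoms to read are again C5, C2, O9 and C7. On the computed path, 49% of the way along the stretch of the path in which the bonds change, the electronic energy at B3LYP-D3(BJ)/def2-SVP in the gas phase lies 3.1 kcal/mol above the complex of the two partners; C5-C2 measures 1.76 Å (bond order 0.77), O9-C7 measures 2.20 Å (0.43). From the point at 49% of that stretch the energy has 78.6 kcal/mol yet to fall to the minimum at the product end of the path. The step has a reaction energy that comes to -75.5 kcal/mol in electronic energy between the minima at the two ends of the path at B3LYP-D3(BJ)/def2-SVP in the gas phase.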